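`O=C[C:1](C=O)=[S+:7][O-:6].COC(=O)[C:8]#[C:4]C(F)(F)F`

Start with the ring of five atoms where the bonds change: C1, S7, O6, C8 and C4. The step as drawn, for my own later reference: `O=C[C:1](C=O)=[S+:7][O-:6].COC(=O)[C:8]#[C:4]C(F)(F)F>>COC(=O)[C:8]1=[C:4](C(F)(F)F)[C:1](C=O)(C=O)[S:7][O:6]1`. On the left, C1 carries two aldehyde groups and a double bond to S7, S7 bears the formal positive charge, and O6 bears the negative one. On the alkyne, C8 holds the ester group and C4 the trifluoromethyl group. C1-C4 forms, O6-C8 forms, and C1-S7 drops to a single bond. The ring of the product holds a double bond between C8 and C4, with sulfur and oxygen as neighbours inside the ring. As drawn, from left to right, this step is a 1,3-dipolar cycloaddition of a sulfine (a thiocarbonyl oxide) to an alkyne.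

So what is "the barrier" of this step? How high is it, how many numbers can one saddle point carry, and from which zero is each one counted?

Unless something else is named, barriers are counted from the separated molecules and given in electronic energy, in the gas phase, at ωB97M-V/def2-TZVP//B3LYP-D3(BJ)/def2-SVP. For this saddle point the calculation has an 18.5 kcal/mol barrier in electronic energy above the separated molecules at ωB97M-V/def2-TZVP//B3LYP-D3(BJ)/def2-SVP in the gas phase.

Now the kinds of energy, one at a time. Zero-point energy is the vibrational energy that a molecule keeps even in its lowest vibrational state. With that term included, the saddle point stands at an 18.9 kcal/mol barrier in electronic energy with zero-point energy above the separated molecules at ωB97M-V/def2-TZVP//B3LYP-D3(BJ)/def2-SVP in the gas phase. Enthalpy is next in line, with an 18.6 kcal/mol barrier in enthalpy above the separated molecules at ωB97M-V/def2-TZVP//B3LYP-D3(BJ)/def2-SVP in the gas phase. Free energy comes after that, and here the calculation has a 33.7 kcal/mol barrier in free energy (harmonic, 1 atm) above the separated molecules at ωB97M-V/def2-TZVP//B3LYP-D3(BJ)/def2-SVP in the gas phase. As a shift, the barrier, counted from the separated molecules, rises by 15.2 kcal/mol when free energy (harmonic, 1 atm) takes the place of electronic energy at B3LYP-D3(BJ)/def2-SVP in the gas phase. Treating the low modes after Grimme gives a 34.1 kcal/mol barrier in free energy (low modes after Grimme, 1 atm) above the separated molecules at ωB97M-V/def2-TZVP//B3LYP-D3(BJ)/def2-SVP in the gas phase. The switch of standard state brings a 31.8 kcal/mol barrier in free energy (harmonic, 1 M) above the separated molecules at ωB97M-V/def2-TZVP//B3LYP-D3(BJ)/def2-SVP in the gas phase. With the Grimme low modes, that same switch brings a 32.2 kcal/mol barrier in free energy (low modes after Grimme, 1 M) above the separated molecules at ωB97M-V/def2-TZVP//B3LYP-D3(BJ)/def2-SVP in the gas phase.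

Then the zero itself: where does the count begin? Up to here it began at the separated molecules, but the two partners also form a complex. Counted from the complex of the two partners the barrier in electronic energy at B3LYP-D3(BJ)/def2-SVP in the gas phase is 9.9 kcal/mol higher than counted from the separated molecules. One caution: in a basis of this size each partner borrows the other's basis functions once the two are close, which lowers the complex and the transition state by a few kcal/mol against the separated molecules (basis-set superposition). That complex is the minimum at the reactant end of the path, a starting point of its own. Counted from there, the saddle point lies at a 25.1 kcal/mol barrier in electronic energy above the complex of the two partners at ωB97M-V/def2-TZVP//B3LYP-D3(BJ)/def2-SVP in the gas phase. The same complex gives a 27.3 kcal/mol barrier in free energy (harmonic, 1 atm) above the complex of the two partners at ωB97M-V/def2-TZVP//B3LYP-D3(BJ)/def2-SVP in the gas phase. With the Grimme low modes it gives a 26.1 kcal/mol barrier in free energy (low modes after Grimme, 1 atm) above the complex of the two partners at ωB97M-V/def2-TZVP//B3LYP-D3(BJ)/def2-SVP in the gas phase.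

Where does the step lead? The path shows a reaction energy of -51.5 kcal/mol in electronic energy between the minima at the two ends of the path at B3LYP-D3(BJ)/def2-SVP in the gas phase. The path also shows a reaction energy of -46.6 kcal/mol in electronic energy between the minima at the two ends of the path at ωB97M-V/def2-TZVP//B3LYP-D3(BJ)/def2-SVP in the gas phase.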